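`C[C@@H:9]1[CH2:6][C:1]([N+](=O)[O-])=[N:5]1>>C/[CH:9]=[N:5]/[C:1]([N+](=O)[O-])=[CH2:6]`

`C[C@@H:9]1[CH2:6][C:1](c2c(F)c(F)c(F)c(F)c2F)=[N:5]1>>C/[CH:9]=[N:5]/[C:1](c1c(F)c(F)c(F)c(F)c1F)=[CH2:6]`

Read from left to right, both reactions drawn here are of one class: each is a four-electron ring opening of a 1-azetine.

Single change between the two: the group on C1. The nitro member has a nitro group there, bonded through its nitrogen, with the formal charges drawn as plus on that nitrogen and minus on one oxygen. The pentafluorophenyl member has a benzene ring there, bonded through one ring carbon and carrying five fluorine atoms. Everything else is identical. Each reactant is a four-membered ring of C1, N5, C9 and C6, with a double bond between C1 and N5. C9 carries a methyl group and one hydrogen and is the lone stereocentre; C6 is a bare methylene.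

Now the reacting bonds, the same for both members. C6-C9 breaks, and the ring opens there. No new connection forms between atoms that were apart. N5-C9 rises to a double bond. C6-C1 rises to a double bond. C1-N5 drops to a single bond.

Where the group sits: directly on C1, an atom of the ring. C1 is next to the breaking bond, bonded to its C6 end, and both of its ring bonds change order. The link between the group and C1 stays intact in each member.

Products: open chains, each with the former ring atoms in the sequence C9, N5, C1, C6. C9 keeps its methyl group and is a stereocentre no longer; C6 ends as a terminal methylene; C1 keeps the nitro group in one product and the pentafluorophenyl group in the other.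

Both levels are asked on one set of geometries, optimised at B3LYP-D3(BJ)/def2-SVP; two barriers that lie 1.0 kcal/mol or less apart count as too close to call; for either member a barrier is the height above the reactant at its lowest located minimum; the kind of energy and the medium stay the same throughout: electronic energy, in the gas phase.

At B3LYP-D3(BJ)/def2-SVP one finds a barrier of 30.4 kcal/mol for the nitro member and of 32.6 kcal/mol for the pentafluorophenyl member, a gap of 2.2 kcal/mol with the nitro member as the lower.

At B3LYP-D3(BJ)/def2-TZVP the calculation gives 29.0 kcal/mol for the nitro member and 30.9 kcal/mol for the pentafluorophenyl member: the two lie 1.9 kcal/mol apart, and the nitro member has the lower barrier.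

The barriers move by -1.4 kcal/mol for the nitro member and by -1.7 kcal/mol for the pentafluorophenyl member between B3LYP-D3(BJ)/def2-SVP and B3LYP-D3(BJ)/def2-TZVP: the gap (the pentafluorophenyl member's barrier less the nitro member's) goes from +2.2 kcal/mol to +1.9 kcal/mol and so moves by 0.3 kcal/mol.

Taking the counted pairs of the class together, 399 pairs of 336 reactions, the sizes of the moves have these medians: 1.3 kcal/mol for a barrier, 0.3 kcal/mol for a gap; for eight of ten gaps the move is 1.0 kcal/mol or less; 266 of the pairs have a gap that is called at B3LYP-D3(BJ)/def2-SVP: at B3LYP-D3(BJ)/def2-TZVP the order is kept in 243 of these, turned round in none and too close to call in 23; the count holds this pair too.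

If a further pair of this class is in question, carry the gap over from B3LYP-D3(BJ)/def2-SVP to B3LYP-D3(BJ)/def2-TZVP unchanged and allow 1.0 kcal/mol, which covers eight cases of ten; a barrier by itself moves by 1.3 kcal/mol in the median, at least twice as far as a gap (0.3 kcal/mol); what is counted is how the change of level carries through a pair, not the error of either level.

With 0.3 kcal/mol, the move of this pair's gap lies within the 1.0 kcal/mol that eight of ten keep; the pair's order holds: the nitro member has the lower barrier at B3LYP-D3(BJ)/def2-SVP and at B3LYP-D3(BJ)/def2-TZVP.

How often such an estimate holds was counted on some computed cases of the class; for further cases it may hold less often.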